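`COC(OC)c1ccc[c:2]([N+:5]#[C-:6])c1`

Two bonds change, C2-C6 and C2-N5, in the step drawn as `COC(OC)c1ccc[c:2]([N+:5]#[C-:6])c1>>COC(OC)c1ccc[c:2]([C:6]#[N:5])c1`. The step drawn here, read from left to right, is a rearrangement of an isocyanide to a nitrile.

What holds these atoms in the reactant? C2 is a member of a benzene ring of six carbon atoms. Beyond its two neighbours in the ring, C2 has one further partner, the nitrogen atom N5. N5 carries a formal positive charge and is joined by a triple bond to C6, the terminal carbon atom, which carries a formal negative charge. The two formal charges cancel, and the molecule as drawn is neutral overall. At this stage, C6 has N5 as its sole bonded partner, and C2 and C6 are two bonds apart, with N5 between them.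

What else does the ring carry? One ring carbon separates C2 from the carbon that bears the second substituent, a dimethoxymethyl group. The carbon of that group has one hydrogen atom and two oxygen atoms, and each oxygen atom carries a methyl group. The remaining four ring carbons each bear one hydrogen atom. All of this is drawn identically on both sides of the arrow, and the reacting atoms lie at C2 and in the group attached there.

What is new in the product? C2-N5 breaks and C2-C6 forms. C2 now bears C6 of a cyano group, N5 is the terminal atom of that group, and both atoms are formally neutral.

Counted from the reactant at its lowest located minimum: electronic energies, gas phase, geometries from B3LYP-D3(BJ)/def2-SVP throughout.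

Between B3LYP-D3(BJ)/def2-SVP and ωB97M-V/def2-TZVP this step's barrier moves by -5.0 kcal/mol: from 42.1 kcal/mol to 37.1 kcal/mol. That move has a median of -5.0 kcal/mol in its class (192 steps computed alike) and runs from -5.7 kcal/mol to -4.8 kcal/mol in eight of ten: this step lies inside that span. What to allow for on a next step of this class computed alike: 0.7 kcal/mol around the barrier at B3LYP-D3(BJ)/def2-SVP with the class's median added, as in eight of ten or more of these steps. For this step too the sum came within the allowance: 37.1 kcal/mol, 0.0 kcal/mol from its barrier at ωB97M-V/def2-TZVP.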